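Start with the groups around the reacting atoms in this reaction: `C[C@]1(C(F)(F)F)C[C@H:2]2[CH:5]=[N:1][C@@H:8]1[N:6]=[N:3]2>>C[C@]1(C(F)(F)F)C[CH:2]=[CH:5][N:1]=[CH:8]1.[N:3]#[N:6]`. C8 carries one hydrogen and is bonded directly to a quaternary carbon, and that carbon holds a methyl group and a trifluoromethyl group. C2 also carries one hydrogen, and a methylene group links it to the same quaternary carbon. C5 carries one hydrogen too and is joined by a double bond to N1, which is bonded to C8. N3 and N6 are joined by a double bond, with N3 on C2 and N6 on C8.

Read as a whole, the reactant `C[C@]1(C(F)(F)F)C[C@H:2]2[CH:5]=[N:1][C@@H:8]1[N:6]=[N:3]2` is a bicyclic cage: C2 and C8 are its bridgeheads, and three bridges of two atoms each run between them. One bridge is C5 and N1, one is N3 and N6, and one is the methylene group with the quaternary carbon. The two bridgeheads have different neighbours: C8 has N1 and the quaternary carbon, while C2 has C5 and the methylene group.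

The right side of the arrow shows what leaves. The bridge of N3 and N6 comes away as `[N:3]#[N:6]`, and what stays is the six-membered ring of `C[C@@]1(C(F)(F)F)[CH:8]=[N:1][CH:5]=[CH:2]C1`, made of C2, C5, N1, C8, the quaternary carbon and the methylene group. Two bonds break, C2-N3 and N6-C8. N3-N6 rises to a triple bond. In the ring, C2-C5 rises to a double bond, C8-N1 rises to a double bond, and N1-C5 drops to a single bond. The methyl and trifluoromethyl groups stay on their carbon. For a chemist who makes such rings, one question remains: how high is the barrier to losing nitrogen from this cage?

No structure was relaxed in a solvent: each number there rests on single points at the gas-phase geometries and is set against the gas phase; energies are electronic, at B3LYP-D3(BJ)/def2-SVP, the barrier counted from the minimum at the reactant end of the path; 0.5 kcal/mol or less counts as about the same. The calculation gives this step a barrier of 7.1 kcal/mol in the gas phase. In the conductor-like model acetonitrile raises the barrier by 1.7 kcal/mol and toluene raises it by 1.0 kcal/mol. In SMD acetonitrile raises the barrier by 2.3 kcal/mol and toluene raises it by 1.1 kcal/mol. The two continuum models part most for acetonitrile: SMD gives a barrier 0.6 kcal/mol higher than the conductor-like model. The ring carbon that holds the methyl and trifluoromethyl groups is the neighbour of C8 on both sides of the arrow. Charges are IAO charges. The labelled atoms are the bridgeheads C2 and C8, the carbon and nitrogen of one bridge, C5 and N1, and the two nitrogens of the other bridge, N3 and N6; at them C2-N3 and N6-C8 break, C2-C5 and C8-N1 rise to double bonds, N3-N6 rises to a triple bond and N1-C5 drops to a single bond. Signs aside, the labelled atoms bear about as much charge at the transition state as at the reactant end of the path. In every 100 steps computed alike whose labelled atoms bear about as much charge, signs aside, at the transition state, acetonitrile in the conductor-like model lowers the barrier in 51, raises it in 16 and leaves it about the same in 33: this step belongs to the 16 with the higher barrier; in SMD acetonitrile raises this step's barrier.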